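In the phenyl ester `c1ccc(O[C:4]([CH:5]=[C:8]=[O:10])=[O:7])cc1`, C4 carries the phenoxy group and the carbonyl oxygen O7, while its neighbour C5 bears one hydrogen and links C4 to the ketene carbon C8, which holds O10. In the ketone `C[C:2](C(F)F)=[O:9]`, the carbonyl carbon C2 carries a methyl group and a difluoromethyl group, and its oxygen is O9. The reaction as drawn is `c1ccc(O[C:4]([CH:5]=[C:8]=[O:10])=[O:7])cc1.C[C:2](C(F)F)=[O:9]>>C[C@:2]1(C(F)F)[O:7][C:4](Oc2ccccc2)=[CH:5][C:8](=[O:10])[O:9]1`.

Four atoms of the ester partner, O7, C4, C5 and C8, make up a chain with a double bond at each end. The ketone contributes the two atoms of its carbonyl group, C2 and O9. The two partners join crosswise: the chain end O7 bonds to C2, and the chain end C8 bonds to O9. These are the two new bonds of the step, and nothing drawn in the reactants breaks outright. The remaining changes are changes of order. C2-O9 drops to a single bond. O7-C4 drops to a single bond, and C5-C8 drops to a single bond, while C4-C5 rises to a double bond. C8 starts with two double bonds and ends with one double bond, to O10, and two single bonds. The phenoxy group stays on C4, and C5 keeps its hydrogen.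

The product `C[C@@:2]1(C(F)F)[O:9][C:8](=[O:10])[CH:5]=[C:4](Oc2ccccc2)[O:7]1` holds a six-membered ring of four carbon atoms and two oxygen atoms, and both ring oxygens are bonded to the same carbon. That carbon, C2, now bears four different groups: methyl, difluoromethyl, O7 and O9. It is a stereocentre, drawn as one enantiomer. The drawn structures give this bookkeeping of bonds; the height of the barrier for the step is a question for the calculation.

Energies are electronic, at B3LYP-D3(BJ)/def2-SVP; the barrier is counted from the complex of the two partners; each number in a solvent rests on single points at the gas-phase geometries and is set against the gas phase; 0.5 kcal/mol or less counts as about the same. The calculation assigns this step a barrier of 8.5 kcal/mol in the gas phase. For acetonitrile, the conductor-like model lowers the barrier by 0.1 kcal/mol; SMD lowers it by 0.7 kcal/mol: the first counts as about the same as in the gas phase. For toluene, the conductor-like model leaves the barrier unchanged to the tenth of a kcal/mol; SMD lowers it by 0.3 kcal/mol: both count as about the same as in the gas phase. In the conductor-like model the barrier comes out about the same in acetonitrile and in toluene: 0.1 kcal/mol apart. The charges are IAO charges. The labelled atoms as drawn are C2 and O9 of the ketone and O7, C4, C5, C8 and O10 of the ester partner; at them O7-C2 forms, C8-O9 forms, C2-O9 drops to a single bond, O7-C4 drops to a single bond, C5-C8 drops to a single bond, and C4-C5 rises to a double bond. At the transition state the labelled atoms bear about as much charge, signs aside, as at the reactant end of the path. Take 100 steps computed alike whose labelled atoms bear about as much charge, signs aside, at the transition state: acetonitrile in the conductor-like model lowers the barrier in 46 of them, leaves it about the same in 36 and raises it in 18; this step is among the 36 with about the same barrier; in SMD acetonitrile lowers this step's barrier.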